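Student: When somebody quotes the barrier for this cycloaddition, which number do they mean?

Let us start with the drawn structures. The diene is `CC[C:4]([CH:6]=[CH2:7])=[CH2:9]`: an ethyl group sits on C4, and the two methylene ends are C7 and C9. The dienophile is `O=C[C:5](Br)=[CH2:1]`: C5 carries both the bromine and the aldehyde group, and C1 is a plain methylene end. Two bonds form, C7-C5 and C9-C1. C7-C6, C4-C9 and C5-C1 each drop to a single bond, and C6-C4 rises to a double bond. The product is `CCC1=CC[C@@](Br)(C=O)CC1`. At the saddle point the reacting atoms form a ring of six atoms, in the exo shape, with the aldehyde's carbonyl group s-cis to the C5-C1 double bond.

A forecaster who saw only these structures made two guesses. The forecaster reasoned that the aldehyde group makes the dienophile's empty orbital easier to reach, and it reasoned that the bromine helps a little further. It thought that the exo shape and the quaternary centre growing at C5 would cost something in return. For the reaction energy the forecaster argued that two pi bonds become two sigma bonds, so a strong release of energy was expected. It thought that losing the conjugation between the aldehyde group and the alkene would trim that release.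

Every number needs a convention, and ours is this: barriers are counted from the separated molecules; unless something else is named they are given in electronic energy, in the gas phase, at ωB97M-V/def2-TZVP//B3LYP-D3(BJ)/def2-SVP. For this saddle point the calculation finds a barrier in electronic energy above the separated molecules at ωB97M-V/def2-TZVP//B3LYP-D3(BJ)/def2-SVP in the gas phase that comes to 15.8 kcal/mol. The blind forecast of 21.0 kcal/mol for the barrier in electronic energy above the separated molecules at ωB97M-V/def2-TZVP//B3LYP-D3(BJ)/def2-SVP in the gas phase was 5.2 kcal/mol too high. The product side comes with a reaction energy of -50.1 kcal/mol in electronic energy between the separate, relaxed molecules of the two sides at ωB97M-V/def2-TZVP//B3LYP-D3(BJ)/def2-SVP in the gas phase. On that energy, the blind forecast of -38.0 kcal/mol for the reaction energy in electronic energy between the separate, relaxed molecules of the two sides at ωB97M-V/def2-TZVP//B3LYP-D3(BJ)/def2-SVP in the gas phase was 12.1 kcal/mol too high.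

Now the starting point of the count. The two partners can form a complex on the way to the saddle point, and counting from there leaves a barrier in electronic energy above the complex of the two partners at ωB97M-V/def2-TZVP//B3LYP-D3(BJ)/def2-SVP in the gas phase that comes to 17.1 kcal/mol. The geometry's own level was asked the same question: counted from the complex of the two partners the barrier in electronic energy at B3LYP-D3(BJ)/def2-SVP in the gas phase is 3.6 kcal/mol higher than counted from the separated molecules. One caution: in a basis of this size each partner borrows the other's basis functions once the two are close, which lowers the complex and the transition state by a few kcal/mol against the separated molecules (basis-set superposition).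

Next the level of theory, with the geometries left untouched: with the saddle point and the minima on both sides kept as optimised at B3LYP-D3(BJ)/def2-SVP, the barrier in electronic energy above the separated molecules in the gas phase comes to 7.7 kcal/mol at B3LYP-D3(BJ)/def2-SVP, 6.9 kcal/mol at B3LYP-D3(BJ)/6-31G(d), 6.0 kcal/mol at PBE0-D3(BJ)/def2-SVP, 12.1 kcal/mol at ωB97X-D/def2-SVP and 15.8 kcal/mol at ωB97M-V/def2-TZVP. Against the geometry's own level, in electronic energy in the gas phase, the change from B3LYP-D3(BJ)/def2-SVP to ωB97X-D/def2-SVP//B3LYP-D3(BJ)/def2-SVP raises the barrier, counted from the separated molecules, by 4.4 kcal/mol. For another functional, in electronic energy in the gas phase, the change from B3LYP-D3(BJ)/def2-SVP to PBE0-D3(BJ)/def2-SVP//B3LYP-D3(BJ)/def2-SVP lowers the barrier, counted from the separated molecules, by 1.7 kcal/mol. With the other small basis, in electronic energy in the gas phase, the change from B3LYP-D3(BJ)/def2-SVP to B3LYP-D3(BJ)/6-31G(d)//B3LYP-D3(BJ)/def2-SVP moves the barrier, counted from the separated molecules, by 0.8 kcal/mol, which counts as about the same.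

The medium comes at the end. For the polar solvent, going from the gas phase to the SMD (solvation model based on density) continuum model of acetonitrile at B3LYP-D3(BJ)/def2-SVP, in electronic energy, moves the barrier, counted from the separated molecules, by 0.2 kcal/mol, which counts as about the same. And for toluene, going from the gas phase to the SMD (solvation model based on density) continuum model of toluene at B3LYP-D3(BJ)/def2-SVP, in electronic energy, moves the barrier, counted from the separated molecules, by 0.0 kcal/mol, which counts as about the same.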